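The 4-fluorophenyl member: `Fc1ccc([C@H:9]([CH2:4][CH:7]=[CH2:5])[CH:1]=[CH2:6])cc1>>Fc1ccc(/[CH:9]=[CH:1]/[CH2:6][CH2:5][CH:7]=[CH2:4])cc1`. The phenoxy member: `c1ccc(O[C@H:9]([CH2:4][CH:7]=[CH2:5])[CH:1]=[CH2:6])cc1>>c1ccc(O/[CH:9]=[CH:1]/[CH2:6][CH2:5][CH:7]=[CH2:4])cc1`.

The pair shown is made of two reactions of a single class: from left to right as drawn, a Cope rearrangement each time.

The single change between the two structures is the group on C9: a 4-fluorophenyl ring, joined to C9 through a ring carbon, in the 4-fluorophenyl member, and a phenoxy group, joined to C9 through its oxygen, in the phenoxy member. On the left-hand side of each reaction stands one open-chain molecule: C9 carries that group, a hydrogen, a vinyl group made of C1 and C6, and an allyl chain running from C4 through C7 to C5. The right-hand side is one open-chain isomer of it, with a chain running from C9 through C1, C6, C5 and C7 to C4. The bond changes are the same in both members. C5-C6 forms, joining the two terminal methylene carbons of the left-hand side. C4-C9 breaks. C9-C1 rises to a double bond, and so does C7-C4. C5-C7 drops to a single bond, and so does C1-C6. The varied group sits directly on C9, an atom whose bonds change: on the left-hand side at one end of the bond that breaks, on the right-hand side at one end of the new double bond.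

The four numbers rest on the structures optimised at B3LYP-D3(BJ)/def2-SVP, on which the harmonic frequencies are computed at the same level; reaction energies are ranked with their signs, the more negative being the lower, and not ranked at 1.0 kcal/mol or less apart; the level B3LYP-D3(BJ)/def2-SVP and the gas phase are common to the four reaction energies; one definition serves both members: right-hand side less left-hand side, taken between the reactant and the product, each at its lowest located minimum; the zero-point-corrected energy of a molecule is its electronic energy together with what its harmonic vibrations hold at absolute zero.

The reaction energies in electronic energy are -5.9 kcal/mol (the 4-fluorophenyl member) and -2.4 kcal/mol (the phenoxy member); the two differ by 3.5 kcal/mol, with the 4-fluorophenyl member the lower.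

For the reaction energy in the zero-point-corrected energy the calculation returns -5.5 kcal/mol for the 4-fluorophenyl member and -2.2 kcal/mol for the phenoxy member; the two differ by 3.3 kcal/mol, with the 4-fluorophenyl member the lower.

On paper, the phenoxy member's reaction forwards and the 4-fluorophenyl member's backwards add up to an exchange, whose energy is the phenoxy member's reaction energy less the 4-fluorophenyl member's.

The step from electronic energy to the zero-point-corrected energy changes the reaction energy of the 4-fluorophenyl member by +0.4 kcal/mol and that of the phenoxy member by +0.2 kcal/mol; with its sign, the difference is +3.5 kcal/mol before and +3.3 kcal/mol after the change, 0.2 kcal/mol apart.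

For this class the count runs over 218 pairs, which draw on 172 reactions: the median sizes are 0.4 kcal/mol for the shift of a reaction energy and 0.2 kcal/mol for the change of a difference; in eight pairs out of ten the change stays at 0.4 kcal/mol or less; a lower member is named in electronic energy in 157 pairs; in the zero-point-corrected energy that member stays lower in 149, gives way in none, and the call is too close in 8; this pair is part of that count.

In the case of one more pair from this class, the difference in electronic energy serves as the estimate in the zero-point-corrected energy, to within 0.4 kcal/mol eight times out of ten; in 149 of the 157 ranked pairs the lower member stays the same; one reaction energy alone shifts by 0.4 kcal/mol in the median, at least double the 0.2 kcal/mol of a difference; the counts compare one setting with the other and give no verdict on the harmonic treatment.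

Held against that rule, this pair's difference changes by 0.2 kcal/mol, within the rule's 0.4 kcal/mol; the ranking is the same both times: the 4-fluorophenyl member lies lower in electronic energy and in the zero-point-corrected energy.

How often such an estimate holds was counted on some computed cases of the class; for further cases it may hold less often.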